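Which bonds have to be made and broken in `C1COC(/[C:5](=[CH:6]/[CH:9]=[CH2:1])[CH:3]=[CH2:7])O1>>C1COC([C:5]2=[CH:3][CH2:7][CH2:1][CH:9]=[CH:6]2)O1`, and what barrier does this step have?

As drawn, from left to right, this step is a 6 pi electrocyclic ring closure.

One bond has to be made, C1-C7, and no bond breaks outright. The other five bonds that change stay as links between their atoms and alter only in order.

Start with the reactant. Read along its chain and you meet C7, C3, C5, C6, C9 and C1: an open chain of six carbons with three double bonds, C3-C7, C6-C5 and C1-C9. C7 and C1 are its two ends, and each is a methylene end bearing two hydrogens. C3, C6 and C9 each carry one hydrogen. C5 carries none; it bears the substituent, a five-membered dioxolane ring joined through its acetal carbon, the carbon between the two ring oxygens. None of the bonds of that ring changes. As drawn, C3 and C9 lie cis across C6-C5.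

Now the changes. C1 and C7 join through the new bond C1-C7. C1-C9 drops to a single bond, C6-C5 drops to a single bond, and C3-C7 drops to a single bond. C9-C6 rises to a double bond, and C5-C3 rises to a double bond.

What is new in the product is a six-membered carbon ring, a cyclohexadiene. C1 and C7 are now neighbouring methylene carbons of that ring, and C5, still bearing the dioxolane ring, is a ring carbon of a double bond.

Counted from the reactant at its lowest located minimum: electronic energies, gas phase, geometries from B3LYP-D3(BJ)/def2-SVP throughout.

The barrier of this step: 30.1 kcal/mol at M06-2X/def2-TZVP; 29.7 kcal/mol at ωB97M-V/def2-TZVP; the move, -0.4 kcal/mol.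

Its class, 171 steps computed alike, has a median of -0.4 kcal/mol for that change, with eight of ten from -1.0 kcal/mol to +0.2 kcal/mol: this step lies inside that span.

A small median move, -0.4 kcal/mol: on a next step of this class computed alike allow for 0.6 kcal/mol around the barrier at M06-2X/def2-TZVP with the median added: so near the sum came to the barrier at ωB97M-V/def2-TZVP in eight of ten or more of these steps.

On this step itself 30.1 kcal/mol with the median added gives 29.7 kcal/mol, 0.0 kcal/mol from the 29.7 kcal/mol at ωB97M-V/def2-TZVP: within that allowance.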